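`C(C)(C)(C)CC/N=c1\c(=O)[c:1](c1-c1ccc(cc1)C(F)(F)F)[O-:9].C[CH2:3][Br:4]`

O9-C3 and C3-Br4 are the two bonds to keep your eye on today, and you read them off this drawing: `C(C)(C)(C)CC/N=c1\c(=O)[c:1](c1-c1ccc(cc1)C(F)(F)F)[O-:9].C[CH2:3][Br:4]>>c1c(-c2[c:1]([O:9][CH2:3]C)c(=O)/c2=N\CCC(C)(C)C)ccc(c1)C(F)(F)F.[Br-:4]`. O9-C3 forms; C3-Br4 breaks. As drawn, the step is a substitution of halide by an enolate oxygen.

Now, what surrounds those atoms? The substrate is built on a four-membered carbon ring. On that ring, C1 bears O9, and O9 carries the formal negative charge. One ring neighbour of C1 is a carbonyl carbon; the other bears a phenyl ring with a trifluoromethyl group para to the ring bond. The fourth ring carbon is double-bonded to a nitrogen, whose chain ends in a tert-butyl group. In the bromoethane, C3 is a methylene carbon bearing a methyl group and Br4.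

So what do you want to know? How close do O9 and C3 get at the saddle point, and how long has C3-Br4 become there? Which partner gives electrons? And what is the barrier?

Take the distances. In the bromoethane you have C3-Br4 measuring 1.97 Å at the reactant end. The saddle point shows O9-C3 measuring 1.92 Å and C3-Br4 at 2.60 Å at the transition state. In the product you find an O9-C3 length of 1.48 Å at the path's end.

What bond orders go with the saddle point? A word on terms: the charges and the Wiberg bond orders were taken from GFN2-xTB. The structure has a bond order of 0.39 for O9-C3 at the saddle beside a bond order of 0.43 for C3-Br4. And the bond that ties O9 to the ring? There you find a bond order of 1.46 for C1-O9.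

Which partner gives electrons, then? On that question, the substrate has given up charge at the saddle point, and the bromoethane has taken up charge at the transition state.

Now the height. The neural network potential OrbMol v2 provided the coordinates and energies. Read the next number this way: gas-phase free energy (298 K and 1 atm, low modes treated after Grimme) is meant, measured from the two partners' complex, unless noted. On that footing, this step has a 23.9 kcal/mol barrier. The path began from one starting conformer. The potential mimics ωB97M-V with def2-TZVPD.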